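`c1coc(-c2c[c:5]([O:8][CH2:9][CH:3]=[CH2:1])[cH:7][cH:2][cH:11]2)n1`

Look at the ring. In the starting ether, O8 sits on the ring carbon C5 and carries an allyl group through its methylene end C9. C3 is the middle carbon of that allyl group and C1 is its terminal alkene carbon. C7 is a ring neighbour of C5 and carries only a hydrogen. C2 and C11 are the next ring carbons along from C7. The oxazole ring stands on the ring carbon next to C11, two atoms away from C5. The allyl chain carries no further group.

The step as drawn is `c1coc(-c2c[c:5]([O:8][CH2:9][CH:3]=[CH2:1])[cH:7][cH:2][cH:11]2)n1>>C1=C(c2ncco2)[CH:11]=[CH:2][C@@H:7]([CH2:1][CH:3]=[CH2:9])[C:5]1=[O:8]`. Reading it from left to right, C7-C1 forms and O8-C9 breaks. C5-O8 rises to a double bond, C9-C3 rises to a double bond and C3-C1 drops to a single bond. In the ring, C7-C5 and C7-C2 drop to single bonds, and C2-C11 rises to a double bond. C7 ends up carrying the allyl group through C1, with its hydrogen still in place.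

The step drawn here, read from left to right, is a Claisen-type [3,3]-sigmatropic rearrangement of an allyl vinyl or allyl aryl ether, sulfide or amine.

The forecaster reasoned that this step would cost the ring its aromatic stabilization. It expected the new carbonyl to repay that loss only in part, and it reasoned that the step itself would run uphill. The forecaster thought that the oxazole ring would act as a mildly withdrawing group and would nudge the barrier down a little. It reasoned that breaking up the ring through a six-membered transition state would set the height of the barrier.

To put a number on the climb, here the level is ωB97M-V/def2-TZVP//B3LYP-D3(BJ)/def2-SVP in the gas phase, energies are told in electronic energy and a barrier is measured from the reactant at its lowest located minimum, save where something else is named. The calculation gives the step a 40.5 kcal/mol barrier in electronic energy above the reactant at its lowest located minimum at ωB97M-V/def2-TZVP//B3LYP-D3(BJ)/def2-SVP in the gas phase. The blind forecast of 33.0 kcal/mol for the barrier in electronic energy above the reactant at its lowest located minimum at ωB97M-V/def2-TZVP//B3LYP-D3(BJ)/def2-SVP in the gas phase came out 7.5 kcal/mol too low.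

The path has a starting point of its own, the minimum at its reactant end. Counted from there, the same saddle point comes out as a 40.0 kcal/mol barrier in electronic energy above the minimum at the reactant end of the path at ωB97M-V/def2-TZVP//B3LYP-D3(BJ)/def2-SVP in the gas phase.

Now the choice of method. Keeping the structures of the saddle point and of the minima on both sides as B3LYP-D3(BJ)/def2-SVP gave them, the barrier in electronic energy above the reactant at its lowest located minimum in the gas phase is 34.6 kcal/mol at B3LYP-D3(BJ)/def2-SVP, 36.2 kcal/mol at B3LYP/6-31G(d), 35.9 kcal/mol at PBE0-D3(BJ)/def2-TZVP, 39.1 kcal/mol at ωB97X-D/6-311+G(d,p) and 40.5 kcal/mol at ωB97M-V/def2-TZVP. Taken one at a time, set against B3LYP-D3(BJ)/def2-SVP, B3LYP/6-31G(d)//B3LYP-D3(BJ)/def2-SVP raises the barrier, counted from the reactant at its lowest located minimum, by 1.6 kcal/mol; both barriers are in electronic energy in the gas phase. Next, set against B3LYP-D3(BJ)/def2-SVP, PBE0-D3(BJ)/def2-TZVP//B3LYP-D3(BJ)/def2-SVP raises the barrier, counted from the reactant at its lowest located minimum, by 1.3 kcal/mol; both barriers are in electronic energy in the gas phase. Then, set against B3LYP-D3(BJ)/def2-SVP, ωB97X-D/6-311+G(d,p)//B3LYP-D3(BJ)/def2-SVP raises the barrier, counted from the reactant at its lowest located minimum, by 4.5 kcal/mol; both barriers are in electronic energy in the gas phase.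

The step comes with a 9.5 kcal/mol reaction energy in electronic energy between the reactant and the product, each at its lowest located minimum at ωB97M-V/def2-TZVP//B3LYP-D3(BJ)/def2-SVP in the gas phase. The blind forecast of 5.0 kcal/mol for the reaction energy in electronic energy between the reactant and the product, each at its lowest located minimum at ωB97M-V/def2-TZVP//B3LYP-D3(BJ)/def2-SVP in the gas phase came out 4.5 kcal/mol too low. The path shows a 10.8 kcal/mol reaction energy in electronic energy between the minima at the two ends of the path at ωB97M-V/def2-TZVP//B3LYP-D3(BJ)/def2-SVP in the gas phase. The path also shows an 11.9 kcal/mol reaction energy in electronic energy between the minima at the two ends of the path at B3LYP-D3(BJ)/def2-SVP in the gas phase.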